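In `c1cncc([C:5](=[O:3])[SiH3:4])c1>>c1cncc([C:5][O:3][SiH3:4])c1`, Si4-O3 forms. In the same step Si4-C5 breaks. The step drawn here, read from left to right, is a 1,2-shift of silicon from carbon to oxygen in an acylsilane. The reactant is a pyridine with an acylsilane side chain: C5 is a carbonyl carbon, bonded to O3 by a double bond, to Si4 by a single bond, and to a ring carbon that stands one carbon away from the ring nitrogen. Si4 carries three hydrogens. The reactant and the product are both neutral as drawn, with no formal charge on any atom. In the product C5-O3 drops to a single bond, and O3 is the link between C5 and Si4. C5 has two bonds, to O3 and to the ring carbon, and it bears no hydrogen: the product is a carbene, with C5 as the carbene carbon. Each barrier stands above the reactant at its lowest located minimum; all barriers rest on electronic energies from B3LYP-D3(BJ)/def2-SVP; no structure was relaxed in a solvent model: each such model acts on the gas-phase geometries as they are. This step's barrier stands at 36.0 kcal/mol in the gas phase and at 36.6 kcal/mol in a conductor-like polarizable continuum model of acetonitrile; the shift with the change of medium is +0.6 kcal/mol. In the class as counted, 105 steps, the barrier shifts by a median of +1.0 kcal/mol, in eight of ten steps by +0.2 kcal/mol to +1.7 kcal/mol; this step is one of the counted; it lies within that span. Turning to a further step of this class, the barrier in the conductor-like model of acetonitrile is estimated as the one in the gas phase plus 1.0 kcal/mol, plus or minus 0.8 kcal/mol, the span's greatest distance from the median; what the margin covers is the shift's spread among the counted steps, not a model's error; more than half of the median shift is margin here (0.8 kcal/mol of 1.0 kcal/mol): the direction carries to a further step, the size much less so. Worked through for this step, 36.0 kcal/mol plus 1.0 kcal/mol equals 37.0 kcal/mol; in the conductor-like model of acetonitrile the calculation finds 36.6 kcal/mol; the gap, 0.4 kcal/mol, lies inside the margin; with nothing added the gap would be 0.6 kcal/mol.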